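`COC(OC)[C:1]1=[CH:5][CH2:6][CH:9]=[CH:7][CH2:3]1`

A dimethoxymethyl group sits on C1 of a six-membered carbon ring, and C1 is bonded to C3, one of the two reacting ring carbons: `COC(OC)[C:1]1=[CH:5][CH2:6][CH:9]=[CH:7][CH2:3]1>>COC(OC)[c:1]1[cH:5][cH:6][cH:9][cH:7][cH:3]1.[H][H]`. The step drawn here, read from left to right, is a loss of dihydrogen from a cyclohexa-1,4-diene to an arene. In the reactant, `COC(OC)[C:1]1=[CH:5][CH2:6][CH:9]=[CH:7][CH2:3]1`, C1 is double-bonded to C5 and C7 is double-bonded to C9. C3 and C6 are the methylene carbons of the ring, and two ring atoms separate them along either path round it. C3 lies between C1 and C7, and C6 lies between C5 and C9, so each reacting carbon has an alkene carbon on both sides. Each of the two bears a pair of hydrogens, of which H3 on C3 and H6 on C6 are the reacting ones. The central carbon of the dimethoxymethyl group carries one hydrogen and two methoxy groups. The product side holds dimethoxymethylbenzene, `COC(OC)[c:1]1[cH:5][cH:6][cH:9][cH:7][cH:3]1`, and a dihydrogen molecule, `[H][H]`. The new bond is H6-H3, and the bonds C3-H3 and H6-C6 are gone. C6-C5, C6-C9, C1-C3 and C3-C7, drawn single in the reactant, gain double-bond character, and C5-C1 and C7-C9, drawn double there, become bonds of the benzene ring. The two levels differ in how the energy is computed, not in the structures: the geometries are those of B3LYP-D3(BJ)/def2-SVP; reaction energies are differences between the separate, relaxed molecules of the two sides; the energies are electronic, in the gas phase. For this step the calculation gives a reaction energy of -2.3 kcal/mol at B3LYP/def2-SVP and of -1.0 kcal/mol at B3LYP-D3(BJ)/def2-SVP; the shift is +1.3 kcal/mol. Over 117 counted steps of this class, the shift has a median of +1.3 kcal/mol, eight of ten from +1.2 kcal/mol to +1.9 kcal/mol; this step, one of those counted, lies inside that span. On a further step of the class, the reaction energy at B3LYP-D3(BJ)/def2-SVP is estimated as the one at B3LYP/def2-SVP plus 1.3 kcal/mol, allowing 0.6 kcal/mol, that span's farthest reach from its median; such a margin covers the move from one level to the other and says nothing of the error left at the second. Worked on this step, -2.3 kcal/mol plus 1.3 kcal/mol makes -1.0 kcal/mol: the value at B3LYP-D3(BJ)/def2-SVP, to the tenth.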